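`C[Se@@:2](=[O:9])[C:8]1(C)CCCCC[CH2:7]1`

Look first at what sits on and next to the reacting atoms. You have a selenium atom, Se2, that carries a methyl group and a doubly bonded oxygen, O9, and its third bond runs to C8. C8 bears a methyl group of its own and no hydrogen. Beside it stands C7, a methylene carbon, and one of its two hydrogens is named H7. Here is the step as drawn: `C[Se@@:2](=[O:9])[C:8]1(C)CCCCC[CH2:7]1>>C[Se:2][OH:9].C[C:8]1=[CH:7]CCCCC1`. The step drawn here, read from left to right, is a selenoxide syn elimination. What ring do C7 and C8 belong to? Count round from C8 through five further methylene groups to C7 and you have a seven-membered carbon ring. Which bonds change? The H7-O9 bond forms, the H7-C7 bond breaks, and the C8-Se2 bond breaks. What is new in the products? There are two molecules now: in the ring, the C7-C8 bond rises to a double bond and C7 bears a single hydrogen, and on the selenium side, the Se2-O9 bond drops to a single bond and Se2 bears a hydroxyl group made of O9 and the former H7. On geometries from B3LYP-D3(BJ)/def2-SVP throughout: electronic energies in the gas phase, with barriers from the reactant at its lowest located minimum. Between B3LYP/def2-SVP and B3LYP-D3(BJ)/def2-SVP this step's barrier moves by +0.2 kcal/mol: from 17.2 kcal/mol to 17.4 kcal/mol. The moves of 151 steps computed alike in its class have the median +0.8 kcal/mol; eight of ten of those steps lie between +0.1 kcal/mol and +1.9 kcal/mol: this step lies inside that span. A median move of +0.8 kcal/mol is less than the scatter around it: the allowance counts for more than the median; the barrier at B3LYP-D3(BJ)/def2-SVP of a next step computed alike is estimated by its barrier at B3LYP/def2-SVP with the class's median added, give or take 1.1 kcal/mol: eight of ten or more of the counted steps lay inside. With no median added, this step's two barriers, 17.2 kcal/mol and 17.4 kcal/mol, are 0.2 kcal/mol apart; the class's median added gives a sum of 18.0 kcal/mol, 0.6 kcal/mol away: within the allowance; on this step the median added makes the miss larger, not smaller. This step is itself among the 151 steps counted. This step's barrier is better taken from ωB97M-V/def2-TZVP, which on the same geometries gives 27.2 kcal/mol.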